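How high is the barrier of this step, when several different numbers could be quoted for it?

Start with the drawing: `C/[N:8]=[CH:5]/[O:9][C:3](=O)c1ccccc1Cl>>C[N:8]([CH:5]=[O:9])[C:3](=O)c1ccccc1Cl`. N8 carries a methyl group and is double-bonded to C5, which bears one hydrogen and is singly bonded to O9. O9 in turn carries C3, a carbonyl carbon attached to a benzene ring that has a chlorine at the ortho position. Across the arrow, N8-C3 forms, O9-C3 breaks, C5-O9 rises to a double bond and C5-N8 drops to a single bond.

The step drawn here, read from left to right, is a Mumm rearrangement.

From the structures alone, one would expect the nitrogen lone pair to swing toward C3. The forecaster reasoned that the ring and its chlorine would make C3 a good electrophile. The forecaster judged that forcing this attack within a cyclic transition state would be the dominant cost. The forecaster expected the product to lie below the reactant because the carbon-oxygen double bond gained at C5 should be stronger than the carbon-nitrogen double bond lost. It reasoned that two carbonyl groups sharing N8 should make a more stable molecule than the starting material.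

To put a figure on the climb, we need a convention: unless something else is named, an energy here is an electronic energy at ωB97M-V/def2-TZVP on geometries from B3LYP-D3(BJ)/def2-SVP in the gas phase, and a barrier is counted from the reactant at its lowest located minimum. For the bare electronic energy, the calculation finds a 24.0 kcal/mol barrier in electronic energy above the reactant at its lowest located minimum at ωB97M-V/def2-TZVP//B3LYP-D3(BJ)/def2-SVP in the gas phase. The blind forecast of 30.0 kcal/mol for the barrier in electronic energy above the reactant at its lowest located minimum at ωB97M-V/def2-TZVP//B3LYP-D3(BJ)/def2-SVP in the gas phase came out 6.0 kcal/mol too high.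

Now let us go through the other kinds of energy, one at a time. Adding the vibrations of the zero-point level brings us to a 23.0 kcal/mol barrier in electronic energy with zero-point energy above the reactant at its lowest located minimum at ωB97M-V/def2-TZVP//B3LYP-D3(BJ)/def2-SVP in the gas phase.

The enthalpy of activation is the heat content of the saddle point minus that of the reactant, with vibrational and thermal energy included. For this step we have a 22.7 kcal/mol barrier in enthalpy above the reactant at its lowest located minimum at ωB97M-V/def2-TZVP//B3LYP-D3(BJ)/def2-SVP in the gas phase.

The next kind brings in the temperature and the vibrational treatment, and the harmonic version gives a 24.3 kcal/mol barrier in free energy (harmonic, 1 atm) above the reactant at its lowest located minimum at ωB97M-V/def2-TZVP//B3LYP-D3(BJ)/def2-SVP in the gas phase. Handling the low modes differently gives a 23.7 kcal/mol barrier in free energy (low modes after Grimme, 1 atm) above the reactant at its lowest located minimum at ωB97M-V/def2-TZVP//B3LYP-D3(BJ)/def2-SVP in the gas phase. Then comes the standard state, where the two treatments give a 24.3 kcal/mol barrier in free energy (harmonic, 1 M) above the reactant at its lowest located minimum at ωB97M-V/def2-TZVP//B3LYP-D3(BJ)/def2-SVP in the gas phase and a 23.7 kcal/mol barrier in free energy (low modes after Grimme, 1 M) above the reactant at its lowest located minimum at ωB97M-V/def2-TZVP//B3LYP-D3(BJ)/def2-SVP in the gas phase.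

So where does the step lead?

The path ends with a -18.7 kcal/mol reaction energy in electronic energy between the minima at the two ends of the path at ωB97M-V/def2-TZVP//B3LYP-D3(BJ)/def2-SVP in the gas phase.

The geometry level gives a -21.2 kcal/mol reaction energy in electronic energy between the minima at the two ends of the path at B3LYP-D3(BJ)/def2-SVP in the gas phase.

The separate molecules show a -18.9 kcal/mol reaction energy in electronic energy between the separate, relaxed molecules of the two sides at ωB97M-V/def2-TZVP//B3LYP-D3(BJ)/def2-SVP in the gas phase.

The blind forecast of -14.0 kcal/mol for the reaction energy in electronic energy between the separate, relaxed molecules of the two sides at ωB97M-V/def2-TZVP//B3LYP-D3(BJ)/def2-SVP in the gas phase came out 4.9 kcal/mol too high.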